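In `CC(C)/[CH:6]=[N+:4](/C)[CH2-:2].Cl[C:7]#[CH:3]>>CC(C)[C@@H:6]1[N:4](C)[CH2:2][CH:3]=[C:7]1Cl`, an isopropyl group sits on C6 of the nitrogen-containing reactant, and a methyl group sits on N4, the atom between its two carbon ends; C2 is an unsubstituted methylene end. This reactant is a neutral molecule with separated formal charges: N4, formally positive, is doubly bonded to C6 and singly bonded to C2, which bears the formal negative charge and two hydrogens. The other reactant is chloroethyne, whose triple bond joins C7, bearing the chlorine, to C3, bearing a hydrogen. Two bonds form between the molecules: C6-C7 joins the isopropyl-bearing carbon to the chlorine-bearing carbon, and C2-C3 joins the methylene end to the hydrogen-bearing alkyne carbon. C6-N4 drops to a single bond, and C7-C3 is left as a double bond. The formal charges disappear, and N4 becomes a neutral amine nitrogen. The new ring in the product has five atoms, one nitrogen and four carbons. C6 is now a stereocentre bearing a hydrogen.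

33 reactions that we have computed ourselves make up a card (the numbers of one class's reactions, counted together) of this reaction's class: each is, as drawn, a 1,3-dipolar cycloaddition of an azomethine ylide to an alkyne; all of them pair an azomethine ylide with a terminal alkyne; for each the path counted is the one that bonds the substituted carbon of the alkyne to the substituted carbon end of the dipole and takes the dipole in the form with the group on its substituted carbon end trans to its N-methyl group; they have 8 to 11 non-hydrogen atoms in all. All energies here are electronic, at ωB97M-V/def2-TZVP//B3LYP-D3(BJ)/def2-SVP in the gas phase, and a barrier is measured from the separated molecules. With 1.0 kcal/mol as their median, eight of ten of the card's barriers fall between -1.0 kcal/mol and 3.8 kcal/mol. Estimating each member by the median of all the others gives a mean absolute error of 1.9 kcal/mol, and 58% of the members come out within two kcal/mol. This reaction's own estimate, made without it, is 1.1 kcal/mol. The calculation on this reaction itself puts the barrier at -0.2 kcal/mol. Counted from the separated molecules this barrier is negative: the two first bind to a complex, and the saddle point still lies below where they started. This reaction's barrier falls inside the span of eight of ten of the card's barriers. By 1.3 kcal/mol the estimate is too high: a miss smaller than the card's mean error, 1.9 kcal/mol. For the two forming bonds the card keeps two counts: one of the shorter and one of the longer in each reaction; at the saddle point, for the shorter forming bond (C6-C7 here) eight of ten of the card's reactions have 2.29 Å to 2.53 Å, the card estimates 2.44 Å, and the calculation gives 2.56 Å; for the longer forming bond (C2-C3 here) eight of ten of the card's reactions have 2.52 Å to 2.72 Å, the card estimates 2.60 Å, and the calculation gives 2.66 Å.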